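How high is the barrier of this step, and how far does that number differ from one level of theory to another?

Let us read the bonds off the drawn reaction, `C[C:1](=[CH2:8])/[CH:7]=[CH:3]/C.CC(=O)[C:4]#[CH:9]>>CC(=O)[C:4]1=[CH:9][CH2:8][C:1](C)=[CH:7][C@@H:3]1C`: C8-C9 and C3-C4 form. C8 is the methylene end of the diene and C3 its other end, the carbon with a methyl group; C9 is the alkyne carbon with a hydrogen, and C4 is the alkyne carbon with the acetyl group. Inside the diene, C8-C1 and C7-C3 each drop to a single bond, and C1-C7 rises to a double bond. C9-C4 is drawn triple on the left and double on the right. The product is a ring of six atoms, C1, C7, C3, C4, C9 and C8, with the acetyl group on C4 and methyl groups on C1 and C3.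

The step drawn here, read from left to right, is a Diels-Alder reaction with an alkyne as the dienophile. Turning an acyl group about its bond to the alkyne carbon can give more than one saddle point, and only one of them is given here, so its barrier is not shown to be the lowest; in a check of twelve reactions of ester and ketone alkynes (b3lyp-d3bj with def2-svp, three starts each, one group turned) two or three were found, the next about as high as the lowest on ten.

At the saddle point the reacting atoms form a ring of six atoms. The structures of that saddle point and of the minima on both sides were optimised at B3LYP-D3(BJ)/def2-SVP, and each remaining level is a single point on those structures. What does the geometry's own level give for the climb to the saddle point and for the step as a whole? What do the remaining levels give on the same structures, and how large is each shift?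

Before any number, one convention: unless the sentence names something else, read every energy as electronic energy at B3LYP-D3(BJ)/def2-SVP in the gas phase and every barrier as measured from the separated molecules. The climb to the saddle point comes out as an 8.8 kcal/mol barrier at B3LYP-D3(BJ)/def2-SVP in the gas phase, in electronic energy, above the separated molecules. For the step as a whole, the calculation gives a reaction energy of -69.7 kcal/mol at B3LYP-D3(BJ)/def2-SVP in the gas phase, in electronic energy, between the separate, relaxed molecules of the two sides.

Begin the tour with the level that changes the basis set alone. Here the step has a 7.5 kcal/mol barrier at B3LYP-D3(BJ)/6-31G(d)//B3LYP-D3(BJ)/def2-SVP in the gas phase, in electronic energy, above the separated molecules. As for the shift, going from B3LYP-D3(BJ)/def2-SVP to B3LYP-D3(BJ)/6-31G(d)//B3LYP-D3(BJ)/def2-SVP, in electronic energy in the gas phase, lowers the barrier, counted from the separated molecules, by 1.3 kcal/mol. Its energy for the whole step is a reaction energy of -70.0 kcal/mol at B3LYP-D3(BJ)/6-31G(d)//B3LYP-D3(BJ)/def2-SVP in the gas phase, in electronic energy, between the separate, relaxed molecules of the two sides.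

Now keep that basis set and change the functional. This gives a 13.1 kcal/mol barrier at M06-2X/6-31G(d)//B3LYP-D3(BJ)/def2-SVP in the gas phase, in electronic energy, above the separated molecules. In terms of the shift, going from B3LYP-D3(BJ)/def2-SVP to M06-2X/6-31G(d)//B3LYP-D3(BJ)/def2-SVP, in electronic energy in the gas phase, raises the barrier, counted from the separated molecules, by 4.3 kcal/mol. The whole step comes with a reaction energy of -71.9 kcal/mol at M06-2X/6-31G(d)//B3LYP-D3(BJ)/def2-SVP in the gas phase, in electronic energy, between the separate, relaxed molecules of the two sides.

The next two levels share a functional and differ in basis set. The first of them yields a 15.4 kcal/mol barrier at ωB97X-D/6-311+G(d,p)//B3LYP-D3(BJ)/def2-SVP in the gas phase, in electronic energy, above the separated molecules. Its shift is a clause of its own: going from B3LYP-D3(BJ)/def2-SVP to ωB97X-D/6-311+G(d,p)//B3LYP-D3(BJ)/def2-SVP, in electronic energy in the gas phase, raises the barrier, counted from the separated molecules, by 6.6 kcal/mol. For the whole step it yields a reaction energy of -68.5 kcal/mol at ωB97X-D/6-311+G(d,p)//B3LYP-D3(BJ)/def2-SVP in the gas phase, in electronic energy, between the separate, relaxed molecules of the two sides. The second of the pair has a 16.6 kcal/mol barrier at ωB97X-D/def2-TZVP//B3LYP-D3(BJ)/def2-SVP in the gas phase, in electronic energy, above the separated molecules. Again the shift: going from B3LYP-D3(BJ)/def2-SVP to ωB97X-D/def2-TZVP//B3LYP-D3(BJ)/def2-SVP, in electronic energy in the gas phase, raises the barrier, counted from the separated molecules, by 7.8 kcal/mol. The whole step stands at a reaction energy of -67.4 kcal/mol at ωB97X-D/def2-TZVP//B3LYP-D3(BJ)/def2-SVP in the gas phase, in electronic energy, between the separate, relaxed molecules of the two sides.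

The remaining level keeps the basis set of the one just before it and changes the functional. On the same structures it yields a 17.1 kcal/mol barrier at ωB97M-V/def2-TZVP//B3LYP-D3(BJ)/def2-SVP in the gas phase, in electronic energy, above the separated molecules. One last shift: going from B3LYP-D3(BJ)/def2-SVP to ωB97M-V/def2-TZVP//B3LYP-D3(BJ)/def2-SVP, in electronic energy in the gas phase, raises the barrier, counted from the separated molecules, by 8.3 kcal/mol. The whole step, finally, comes with a reaction energy of -67.2 kcal/mol at ωB97M-V/def2-TZVP//B3LYP-D3(BJ)/def2-SVP in the gas phase, in electronic energy, between the separate, relaxed molecules of the two sides.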